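Two small molecules meet here: `[H]/N=[CH:7]/C` and `N[CH:3]=[O:2]`. In the imine, C7 carries a methyl group, a double bond to nitrogen and the hydrogen H7. In the amide, C3 carries an amino group, one hydrogen of its own and a double bond to O2. The product is a single molecule, `[H]/N=[C:7](/C)[O:2][CH2:3]N`. There C7 has kept its methyl group and its double bond to nitrogen, and it holds O2 where H7 used to sit. C3 is now a saturated carbon with the amino group, two hydrogens and a single bond to O2.

Setting the drawings side by side gives the list of changes. C7-H7 breaks. H7-C3 forms. C7-O2 forms. C3-O2 drops to a single bond. The four reacting atoms C7, H7, C3 and O2 make up a ring of four at the transition state.

What would one expect from the structures alone? The forecaster reasoned that a four-membered arrangement is an awkward place for a hydrogen that should sit between two carbons. It thought the amide carbon would be a poor acceptor for that hydrogen, since the amino group was thought to feed electrons into the carbonyl group. The forecaster judged the imine carbon to be only a moderate partner for the oxygen, and it expected no help from the methyl or the amino group. Both partners should therefore be reluctant, and the barrier was expected to be high. For the geometry, the forecaster pictured the hydrogen transfer as the more developed event. The old bond from C7 to hydrogen should be clearly stretched, while the new bond to C3 was expected to be still long. The forecaster argued that the acceptor carbon would only be beginning to change shape as the oxygen reaches for C7. It concluded that the breaking bond would be further along than the forming one.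

Now the geometry of the saddle point. The calculation gives 1.44 Å for H7-C3 and 1.79 Å for C7-O2 and 1.38 Å for C7-H7 at the transition state. On the new bond to hydrogen: the forecast of 1.40 Å for H7-C3 was 0.04 Å too short, which counts as a hit. On the old one: the forecast of 1.35 Å for C7-H7 was 0.03 Å too short, which counts as a hit.

How far has each bond come? A word on the yardstick: the charges are IAO charges and the bond orders are of Wiberg's kind, in the IAO basis, at B3LYP-D3(BJ)/def2-SVP on the data set's geometries. On the two bonds to hydrogen, C7-H7 has made 55% of its change in bond order at the transition state, and H7-C3 has made 42% of its change in bond order. On the bond to oxygen, C7-O2 has made 44% of its change in bond order. The carbonyl bond appears in the calculation as C3-O2 with a bond order of 1.17. On the comparison of the two bonds to hydrogen: the blind forecast that C7-H7 would be further along than H7-C3 at the transition state has the numbers leaning in its favour: the bond orders put C7-H7 ahead, though it does not lead by enough on every measure for a firm call. For the whole picture, on average the three forming and breaking bonds stand at 47% of their change in bond order at the transition state, and the saddle point is central.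

Does the hydrogen carry charge in this four-membered ring? The calculation finds a charge of 0.01 e on H7 at the transition state, flanked by a charge of 0.28 e on C7 and a charge of 0.25 e on C3. The oxygen shows a charge of -0.53 e on O2.

That leaves the energies, and a note on how they are counted: barriers are counted from the separate reactants, each as the data set optimised it on its own; unless something else is named they are given in electronic energy, in the gas phase, at B3LYP-D3/TZVP. The RGD1 data set reports no path followed from this saddle point at a DFT level; it assigned the saddle point to this reaction with a trained classifier; the energies, at B3LYP-D3/TZVP, are the set's own, and the bond orders and charges are ours, at B3LYP-D3(BJ)/def2-SVP on the set's geometries. The calculation gives a 69.0 kcal/mol barrier in electronic energy at B3LYP-D3/TZVP in the gas phase (above the separate reactants, each as the data set optimised it on its own). On the height of the barrier: the blind forecast of 48.0 kcal/mol for the barrier in electronic energy at B3LYP-D3/TZVP in the gas phase (above the separate reactants, each as the data set optimised it on its own) was 21.0 kcal/mol too low. How do the two sides compare? The calculation gives a -5.3 kcal/mol reaction energy in electronic energy at B3LYP-D3/TZVP in the gas phase (between the molecules of the two sides, each as the data set optimised it on its own). For the way back, the calculation gives a reverse barrier in electronic energy at B3LYP-D3/TZVP in the gas phase (above the product as the data set optimised it on its own) that comes to 74.3 kcal/mol.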